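I read the drawn structures before anything else. The first reactant is `C=[C:6](N)[CH:8]=[C:4]=O`. C8 sits between C6 and C4. C6 carries an amino group and a terminal methylene group. C4 is double-bonded to C8 on one side and to an oxygen on the other. The second reactant is `[O:9]=[CH2:1]`, just C1 and O9 joined by a double bond. The product is `C=[C:6](N)[C:4](=O)[CH:8]1[O:9][CH2:1]1`.

I set the two sides next to each other. In the product C8, C1 and O9 make a three-membered ring. That needs two new bonds: C8-C1 forms and C8-O9 forms. In the product C6 is attached to C4. That means C8-C6 breaks and C4-C6 forms. Four bonds are made or lost, and three of them meet at C8. C8-C4 drops to a single bond. C1-O9 drops to a single bond as well.

What would one guess from the drawing alone? The forecaster reasoned that the amino group pushes electron density onto C8 (a mistake, as that group donates to the terminal methylene carbon instead), so that C8 would reach for C1 as its electrophilic partner. The forecaster thought this attack the electronically easiest event and expected C8-C1 to be the most developed bond. It reasoned that the aminovinyl group would then shift from C8 to C4 as a bridging group, and it expected C4-C6 to be longer and less developed than C8-C1. The forecaster judged that one transition state carrying an attack, a shift and a ring closure should be costly, and it expected a high barrier.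

Now the saddle point itself. I ask for the four distances, and the calculation gives 1.78 Å for C4-C6 and 1.70 Å for C8-C1 and 2.22 Å for C8-O9 and 1.92 Å for C8-C6 at the transition state. On the migration bond: the forecast of 2.15 Å for C4-C6 was 0.37 Å too long. On the bond between the two partners: the forecast of 1.95 Å for C8-C1 was 0.25 Å too long.

Distances are one thing; I also want each bond's share of its change. A note on the quantities I use for that: the charges are IAO charges and the bond orders are of Wiberg's kind, in the IAO basis, at B3LYP-D3(BJ)/def2-SVP on the data set's geometries. On how far each has come: C8-C1 has made 70% of its change in bond order at the transition state, and C4-C6 has made 51% of its change in bond order. On these two bonds: the blind forecast that C8-C1 would be further along than C4-C6 at the transition state has the numbers leaning in its favour: they put C8-C1 ahead, though not by enough on every measure for a firm call. I leave it there and turn to the bond that breaks: C8-C6 has made 59% of its change in bond order at the transition state. The ring oxygen is the remaining question, and here C8-O9 has made 24% of its change in bond order. This comparison is decided: at the transition state, C8-O9 is less advanced than C8-C1. I check the oxygen's charge, and the calculation gives O9 with a charge of -0.52 e at the transition state, next to C8 with a charge of -0.17 e. Where does the saddle point stand between the two sides? Over all four bonds, on average the four forming and breaking bonds stand at 51% of their change in bond order, and the saddle point is central.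

Only now the energies. The convention is this: barriers are counted from the separate reactants, each as the data set optimised it on its own; unless something else is named they are given in electronic energy, in the gas phase, at B3LYP-D3/TZVP. The RGD1 data set gives the energies, at B3LYP-D3/TZVP; ours, on the set's geometries, are the bond orders and charges, at B3LYP-D3(BJ)/def2-SVP; the set assigned the saddle point to this reaction with a trained classifier, and it reports no path followed from it at a DFT level. For the climb the calculation gives a barrier in electronic energy at B3LYP-D3/TZVP in the gas phase (above the separate reactants, each as the data set optimised it on its own) that comes to 62.7 kcal/mol. On the barrier: the blind forecast of 42.0 kcal/mol for the barrier in electronic energy at B3LYP-D3/TZVP in the gas phase (above the separate reactants, each as the data set optimised it on its own) was 20.7 kcal/mol too low. How do the two sides compare? The calculation gives a reaction energy of -5.6 kcal/mol in electronic energy at B3LYP-D3/TZVP in the gas phase (between the molecules of the two sides, each as the data set optimised it on its own). For the way back the calculation gives a 68.3 kcal/mol reverse barrier in electronic energy at B3LYP-D3/TZVP in the gas phase (above the product as the data set optimised it on its own).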